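A methyl ester group sits on a ring carbon at one end of the diene unit, and a methyl group sits on the carbonyl carbon of the partner: `COC(=O)[C:9]1=[CH:8][CH:6]=[CH:2]C1.C[CH:3]=[O:7]>>COC(=O)[C@:9]12C[C@H:2]([CH:6]=[CH:8]1)[C@H:3](C)[O:7]2`. As drawn, from left to right, this step is a hetero-Diels-Alder reaction of a diene with a heterodienophile.

The diene `COC(=O)[C:9]1=[CH:8][CH:6]=[CH:2]C1` is a five-membered carbocycle with double bonds between C9 and C8 and between C6 and C2. An unlabelled ring methylene stands between C2 and C9, and it is therefore a neighbour of both ends of the diene unit. C9 carries the ester group and no hydrogen, whereas C8, C6 and C2 each carry one hydrogen. The heterodienophile `C[CH:3]=[O:7]` is acetaldehyde: C3 carries a methyl group and a hydrogen and is double-bonded to O7, which bears nothing further.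

Two bonds form. C2-C3 joins the aldehyde carbon to the hydrogen-bearing end of the diene unit, and C9-O7 joins the aldehyde oxygen to the ester-bearing end. In the same step, C3-O7 drops to a single bond, C2-C6 and C8-C9 each drop to a single bond, and C6-C8 rises to a double bond. At the saddle point, the reacting atoms C2, C6, C8, C9, O7 and C3 form a ring of six atoms, and the transition state is endo, with the ester carbonyl group s-trans to the C8-C9 double bond.

The product `COC(=O)[C@:9]12C[C@H:2]([CH:6]=[CH:8]1)[C@H:3](C)[O:7]2` is a bridged bicycle in which the ring methylene links C2 and C9, as do the new carbon-oxygen bridge through C3 and O7 and the new alkene unit through C6 and C8. C9 now bears the ester group, O7, C8 and the methylene; C2 bears a hydrogen, C3, C6 and the methylene; C3 bears the methyl group, a hydrogen, O7 and C2.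

Both barriers are electronic energies in the gas phase, counted from the separated molecules, on geometries from B3LYP-D3(BJ)/def2-SVP. At M06-2X/def2-TZVP this step's barrier is 25.3 kcal/mol, at ωB97M-V/def2-TZVP 24.0 kcal/mol: a move by -1.3 kcal/mol. Over 638 steps of the class, computed alike, that change has a median of -0.2 kcal/mol; its middle eight tenths run from -1.2 kcal/mol to +0.8 kcal/mol: this step lies under the lower end of that span. The class's median move, -0.2 kcal/mol, is small: what counts on a next step of this class computed alike is the allowance: the barrier at M06-2X/def2-TZVP with the median added came within 1.0 kcal/mol of the barrier at ωB97M-V/def2-TZVP in eight of ten or more of these steps. This step's own sum, 25.1 kcal/mol, misses its barrier at ωB97M-V/def2-TZVP by 1.1 kcal/mol: more than the allowance.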